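What happens when this nitro compound meets this alkyne, and how high is the barrier in different surroundings?

Look first at which groups sit on the reacting atoms in `FC(F)(F)[N+:4](=[O:2])[O-:7].CO[C:6]#[CH:9]>>CO[C:6]1=[CH:9][O:2][N:4](C(F)(F)F)[O:7]1`. In the nitro compound a trifluoromethyl group sits on the nitrogen N4, and N4 also carries the oxygens O2 and O7. As drawn, O2 is double-bonded to N4, O7 is single-bonded to it and bears the negative charge, and N4 bears the positive one. In the alkyne a methoxy group sits on C6, and C6 is joined by a triple bond to C9, which carries a hydrogen.

Now read across the arrow. The nitro compound offers a stretch of three atoms, O2, N4 and O7, and the alkyne offers a stretch of two, C6 and C9. The drawing pairs O2 with C9 and O7 with C6. O2-C9 forms and O7-C6 forms in the same step, so a ring closes.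

The product is a ring of five atoms, C6, C9, O2, N4 and O7, and it bears no formal charges. N4 keeps its trifluoromethyl group and is bonded to both oxygens. C6 keeps the methoxy group and is bonded to O7, and C9 keeps its hydrogen and is bonded to O2. In the ring O2-N4 drops to a single bond, and C6-C9 is a double bond where the alkyne has a triple one. N4-O7 is drawn as a single bond on both sides.

At the saddle point between the two ends, the reacting atoms form a ring of five atoms. How high is that pass, and how far does its height differ with the surroundings?

Each number in a solvent rests on single points at the gas-phase geometries, in electronic energy at B3LYP-D3(BJ)/def2-SVP, and is set against the gas phase; the barrier is counted from the complex of the two partners; up to 0.5 kcal/mol counts as about the same. For this step the calculation gives a barrier of 23.7 kcal/mol in the gas phase. The two partners in that count are the nitro compound and the alkyne, held in one complex. With the conductor-like model, acetonitrile raises the barrier by 0.4 kcal/mol; toluene raises it by 0.2 kcal/mol: both count as about the same as in the gas phase. With SMD, acetonitrile raises the barrier by 0.2 kcal/mol; toluene raises it by 0.2 kcal/mol: both count as about the same as in the gas phase. Which of the two continuum models is used, the conductor-like one or SMD, moves the barrier by no more than 0.5 kcal/mol for either solvent. The trifluoromethyl group on N4 and the methoxy group on C6 stand outside the ring of the reacting atoms. By charge is meant the IAO charge. The labelled atoms are the nitrogen N4, the oxygens O2 and O7 and the alkyne carbons C6 and C9, and at them O2-C9 and O7-C6 form, O2-N4 drops to a single bond and C6-C9 goes from a triple to a double bond. Signs aside, the labelled atoms bear 0.26 e less charge at the transition state than at the reactant end of the path. In every 100 steps computed alike whose labelled atoms bear over 0.10 e less charge, signs aside, at the transition state, acetonitrile in the conductor-like model lowers the barrier in 31, raises it in 33 and leaves it about the same in 36: this step belongs to the 36 with about the same barrier; in SMD acetonitrile leaves this step's barrier about the same.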